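Start with what the drawing shows. In the reactant `[H]/N=[C:7](/[N:8]=[CH:1]/C)[O:4]C` the carbon C7 carries three things: an imine nitrogen with its hydrogen, the methoxy oxygen O4, and the nitrogen N8. N8 in turn is doubly bonded to C1, a carbon that bears one hydrogen and one methyl group. O4 has its own methyl group and keeps it throughout. In the product `C[O:4][CH:1](C)[N:8]=[C:7]=N` the methoxy group stands on C1, and C7 is left with two nitrogen neighbours, each drawn with a double bond to it.

What has to happen between the two drawings? C1-O4 forms. C7-O4 breaks. C1-N8 drops to a single bond, and C7-N8 rises to a double bond. The methoxy group therefore passes from one neighbour of N8 to the other. At the saddle point the reacting atoms C1, N8, C7 and O4 make up a ring of four atoms.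

A sceptic now asks what a barrier for this step is worth as a number. The saddle point and the minima on both sides of it were optimised at B3LYP-D3(BJ)/def2-SVP; the other levels are single points on those geometries. One convention has to be fixed at this point: unless something else is named, an energy here is an electronic energy at B3LYP-D3(BJ)/def2-SVP in the gas phase, and a barrier is counted from the minimum at the reactant end of the path.

How far does the barrier depend on the level chosen? What does leaving out the dispersion term do, and what does each of the two levels with the other basis set do? Take the nearest relative of the geometry's own level to begin with: going from B3LYP-D3(BJ)/def2-SVP to B3LYP/def2-SVP//B3LYP-D3(BJ)/def2-SVP, in electronic energy in the gas phase, moves the barrier, counted from the minimum at the reactant end of the path, by 0.6 kcal/mol, which counts as about the same. For the next level, going from B3LYP-D3(BJ)/def2-SVP to M06-2X/def2-TZVP//B3LYP-D3(BJ)/def2-SVP, in electronic energy in the gas phase, raises the barrier, counted from the minimum at the reactant end of the path, by 4.2 kcal/mol. For the remaining one, going from B3LYP-D3(BJ)/def2-SVP to ωB97M-V/def2-TZVP//B3LYP-D3(BJ)/def2-SVP, in electronic energy in the gas phase, raises the barrier, counted from the minimum at the reactant end of the path, by 1.3 kcal/mol.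

And how high is the climb itself in each case? In the same order of levels, on the geometries optimised at B3LYP-D3(BJ)/def2-SVP, the saddle point's and those of the minima on both sides, the barrier in electronic energy above the minimum at the reactant end of the path in the gas phase comes to 48.7 kcal/mol at B3LYP-D3(BJ)/def2-SVP, 49.3 kcal/mol at B3LYP/def2-SVP, 52.9 kcal/mol at M06-2X/def2-TZVP and 50.0 kcal/mol at ωB97M-V/def2-TZVP.

One question remains: where does the product end of the path lie against the reactant end? The geometry's own level yields a reaction energy in electronic energy between the minima at the two ends of the path at B3LYP-D3(BJ)/def2-SVP in the gas phase that comes to 0.1 kcal/mol. With the dispersion term left out the calculation has a reaction energy in electronic energy between the minima at the two ends of the path at B3LYP/def2-SVP//B3LYP-D3(BJ)/def2-SVP in the gas phase that comes to 0.6 kcal/mol. The third level brings a reaction energy in electronic energy between the minima at the two ends of the path at M06-2X/def2-TZVP//B3LYP-D3(BJ)/def2-SVP in the gas phase that comes to -0.6 kcal/mol. The fourth level completes the set with a reaction energy in electronic energy between the minima at the two ends of the path at ωB97M-V/def2-TZVP//B3LYP-D3(BJ)/def2-SVP in the gas phase that comes to 0.9 kcal/mol.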